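Start with the drawings. The methoxy member is `CC(=O)/[CH:2]=[N+:8](/C)[O-:4].CO/[CH:7]=[CH:3]/C>>CO[C@@H:7]1[O:4][N:8](C)[C@H:2](C(C)=O)[C@H:3]1C`, and the ethyl member is `CC(=O)/[CH:2]=[N+:8](/C)[O-:4].CC/[CH:7]=[CH:3]/C>>CC[C@@H:7]1[O:4][N:8](C)[C@H:2](C(C)=O)[C@H:3]1C`. Both use the same nitrone. Its carbon C2 carries an acetyl group, and its nitrogen N8 carries a methyl group and the oxygen O4. On the alkene side, C3 carries a methyl group in both members. Two bonds form, C2-C3 and O4-C7, and they close a five-membered ring. C2-N8 and C3-C7 each drop to a single bond.

Only one thing is changed: the group on C7, which is methoxy in one member and ethyl in the other. This group sits directly on a reacting atom, the carbon that takes up O4.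

The forecaster reasoned that the acetyl group would make C2 electrophilic. It judged the ethyl group a weak donor that would leave a plain alkene. It thought the methoxy group would be a strong donor that would put electron density on C3. The forecaster expected C3 to reach toward C2 in that pairing, and it expected C7 to carry positive character that the methoxy group would stabilise. It concluded that the methoxy member should have the lower barrier by a clear margin.

The level is ωB97M-V/def2-TZVP//B3LYP-D3(BJ)/def2-SVP in the gas phase, the energies are given in electronic energy and a barrier is counted from the separated molecules, unless something else is named. On the order of the two members, the blind forecast that the methoxy member would have the lower barrier holds: the barrier in electronic energy above the separated molecules at ωB97M-V/def2-TZVP//B3LYP-D3(BJ)/def2-SVP in the gas phase for the ethyl member, 14.5 kcal/mol, is higher than that for the methoxy member, 12.6 kcal/mol. The blind forecast of 4.0 kcal/mol for the gap by which the methoxy member would lie below the other, both barriers taken in electronic energy above the separated molecules at ωB97M-V/def2-TZVP//B3LYP-D3(BJ)/def2-SVP in the gas phase, came out 2.1 kcal/mol too large. In the calculation, the barrier in electronic energy above the separated molecules at ωB97M-V/def2-TZVP//B3LYP-D3(BJ)/def2-SVP in the gas phase of the ethyl member lies 1.9 kcal/mol above that of the methoxy member. For a second look at the same pair, the barrier in electronic energy above the separated molecules at B3LYP-D3(BJ)/def2-SVP in the gas phase for the methoxy member, 7.9 kcal/mol, is lower than that for the ethyl member, 10.2 kcal/mol.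

Now for the transition states themselves. The charges are IAO charges and the bond orders are of Wiberg's kind, in the IAO basis, at B3LYP-D3(BJ)/def2-SVP. The transition state is early in both members. The bond to ask about next is O4-C7, the one that ends on the carbon bearing the changed group. Here the share of its change in bond order that O4-C7 has made at the transition state of the ethyl member, 38%, is larger than that at the transition state of the methoxy member, 32%. Within the ethyl member, at the transition state of the ethyl member, C2-C3 and O4-C7 are about equally far along. The two members are about the same in the share of its change in bond order that C2-C3 has made and the charge on C2, all at the transition state.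

Next come the two alkene carbons, beginning with the one that holds the group. On that atom, the charge on C7 at the transition state of the methoxy member, 0.12 e, is more positive than that at the transition state of the ethyl member, -0.06 e. At its neighbour, the charge on C3 at the transition state of the ethyl member, -0.15 e, is more positive than that at the transition state of the methoxy member, -0.18 e. At the far end of the step stands the ring product, and there the reaction energy in electronic energy between the separate, relaxed molecules of the two sides at ωB97M-V/def2-TZVP//B3LYP-D3(BJ)/def2-SVP in the gas phase for the ethyl member, -34.9 kcal/mol, is higher than that for the methoxy member, -38.6 kcal/mol.

One reacting atom is left to read, the oxygen that closes onto C7. At this atom, the charge on O4 at the transition state of the ethyl member, -0.43 e, is more positive than that at the transition state of the methoxy member, -0.48 e. Does the charge on O4 go along with the barrier here?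

In this pair the lower barrier in electronic energy above the separated molecules at ωB97M-V/def2-TZVP//B3LYP-D3(BJ)/def2-SVP in the gas phase goes with the more negative charge on O4 at the transition state.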